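`C[C:1]#[N+:8][N-:3]/[C:10](C)=[C:9](/C1OCCO1)[CH3:5]`

The reactant in this case is an open chain, and its reacting atoms can be read off the drawing one by one. C1 carries a methyl group and is triply bonded to N8, which bears the formal positive charge. N8 is joined to N3, which bears the formal negative charge, and N3 is joined to C10. C10 carries a second methyl group and is double-bonded to C9. C9 in turn carries two substituents: a five-membered ring with two oxygen atoms, attached through the carbon that lies between those oxygens, and a methyl group whose carbon is C5 and one of whose three hydrogens is H5.

The reaction as drawn is `C[C:1]#[N+:8][N-:3]/[C:10](C)=[C:9](/C1OCCO1)[CH3:5]>>C/[CH:1]=[N:8]/[N:3]=[C:10](/C)[C:9](C1OCCO1)=[CH2:5]`.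

The step drawn here, read from left to right, is a [1,6] shift of hydrogen from a methyl group, cis to the dipole on the far carbon of the vinyl group, to the nitrile carbon of an N-vinyl nitrile imine, giving an azine. This shift is one of two rival steps of this nitrile imine, and this calculation does not show it to beat the other, ring closure to a 4H-pyrazole.

Comparing the two drawings, one bond forms and one breaks: H5-C1 forms and H5-C5 breaks. The atoms C5, C9, C10, N3, N8 and C1 make up a chain of six, with C5 and C1 at its two ends. Along that chain C5-C9 rises to a double bond, C9-C10 drops to a single bond, C10-N3 rises to a double bond and N8-C1 drops to a double bond. The formal charges on N8 and N3 are gone from the product as drawn, while the ring on C9 and the methyl groups on C1 and C10 stay in place.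

For the numbers that come next, what follows is electronic energy at B3LYP-D3(BJ)/def2-SVP in the gas phase, with each barrier counted from the minimum at the reactant end of the path, wherever nothing else is named. Likewise, by bond order is meant the Wiberg bond order in the IAO basis, by charge the IAO charge.

Where does the transition state lie? The transition state comes at 48% of the stretch of the path in which the bonds change. The atoms to look at there are H5, C1 and C5: 48% of the way along the stretch of the path in which the bonds change, the electronic energy at B3LYP-D3(BJ)/def2-SVP in the gas phase lies 19.8 kcal/mol above the minimum at the reactant end of the path; H5-C1 measures 1.38 Å (bond order 0.42), H5-C5 measures 1.33 Å (0.50).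

How high is that climb? The climb comes out as a barrier of 19.8 kcal/mol at B3LYP-D3(BJ)/def2-SVP in the gas phase, in electronic energy, above the minimum at the reactant end of the path, with a barrier of 22.8 kcal/mol at ωB97M-V/def2-TZVP//B3LYP-D3(BJ)/def2-SVP in the gas phase, in electronic energy, above the minimum at the reactant end of the path beside it.

Does that saddle point stand early, central or late? At the transition state the two forming and breaking bonds stand, on average, at 46% of their change in bond order; under 40% counts as early and over 60% as late, so it is central; the per cent of the stretch measures something else, the place on the way. The path runs in one stage.

Then the bonds to read are again H5-C1 and H5-C5, at a point on the other side of the transition state: 94% of the way along the stretch of the path in which the bonds change, the electronic energy at B3LYP-D3(BJ)/def2-SVP in the gas phase lies 5.4 kcal/mol above the minimum at the reactant end of the path; H5-C1 measures 1.10 Å (bond order 0.87), H5-C5 measures 1.99 Å (0.05). From the point at 94% of that stretch the energy has 28.0 kcal/mol yet to fall to the minimum at the product end of the path. The calculation gives a reaction energy of -22.6 kcal/mol at B3LYP-D3(BJ)/def2-SVP in the gas phase, in electronic energy, between the minima at the two ends of the path.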